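Question: follow the addition of `C=CC[N+:4](=[CH2:2])[O-:7]` to `CO[C:6]#[C:1]C` along its computed path, and say where the transition state lies, how the new bonds develop and how high the barrier is.

Two bonds have to be made. C2-C6 forms between the methylene carbon of the first molecule and the alkyne carbon that carries the methoxy group. O7-C1 forms between the negatively charged oxygen and the alkyne carbon that carries the methyl group. No bond is broken outright. C2-N4 drops to a single bond, and C6-C1 drops from a triple bond to a double bond. The product is `C=CC[N:4]1[CH2:2][C:6](OC)=[C:1](C)[O:7]1`, a ring of five members in which N4 still carries the allyl group and still holds O7. The whole change is written as `C=CC[N+:4](=[CH2:2])[O-:7].CO[C:6]#[C:1]C>>C=CC[N:4]1[CH2:2][C:6](OC)=[C:1](C)[O:7]1`. The reacting atoms C2, N4, O7, C1 and C6 form a ring of five atoms at the transition state.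

Three things are open. Where on the path does the transition state lie? Do the bonds change in one go or in separate stages? How high is the barrier?

Two conventions come before any value. For the energies, unless something else is named, an energy here is an electronic energy at B3LYP-D3(BJ)/def2-SVP in the gas phase, and a barrier is counted from the complex of the two partners. For the bonding, the charges are IAO charges and the bond orders are of Wiberg's kind, in the IAO basis.

The walk starts at the reactant end, and the things to look at there are the two gaps that are to close, from the methylene carbon to the alkyne and from the oxygen to the alkyne. In the calculation, 2% into the stretch of the path in which the bonds change, the electronic energy at B3LYP-D3(BJ)/def2-SVP in the gas phase stands at 9.5 kcal/mol above the complex of the two partners; C2-C6 is 2.61 Å long (bond order 0.06), O7-C1 is 2.60 Å long (0.05).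

Where is the top of the profile? The computed path shows that the transition state comes at 36% of the stretch of the path in which the bonds change. As to its character, judged by how far the bond changes have come, the transition state is early.

Beyond the top, the same two contacts are the thing to watch, each with its length and its bond order. At this place, 49% into the stretch of the path in which the bonds change, the electronic energy at B3LYP-D3(BJ)/def2-SVP in the gas phase stands at 13.6 kcal/mol above the complex of the two partners; C2-C6 is 1.95 Å long (bond order 0.55), O7-C1 is 2.18 Å long (0.39).

How far along does each new bond reach its midpoint? For the carbon-carbon contact, C2-C6 is half changed at 46% of the stretch of the path in which the bonds change. For the oxygen-carbon contact, O7-C1 is half changed at 58% of that stretch.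

Is there any pause between the changes? On this the calculation finds that along the path the bonds change in one stage.

What remains is the height of the climb. The saddle point of the path gives a barrier of 16.3 kcal/mol in electronic energy above the complex of the two partners at B3LYP-D3(BJ)/def2-SVP in the gas phase. A single-point energy on the same geometries gives a barrier of 18.2 kcal/mol in electronic energy above the complex of the two partners at ωB97M-V/def2-TZVP//B3LYP-D3(BJ)/def2-SVP in the gas phase.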